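Reading the drawing: `C[C:5](=[CH2:7])/[CH:6]=[CH:3]\[CH:1]=[CH:4]/[CH3:9]>>C/[C:5]([CH3:7])=[CH:6]/[CH:3]=[CH:1]\[CH:4]=[CH2:9]`. One reacting end, C9, is a methyl carbon on C4 and carries H9 among its three hydrogens. The other reacting end, C7, is a terminal methylene on C5, and C5 also bears a methyl group that has no bond on the list of changes. The step drawn here, read from left to right, is a [1,7]-sigmatropic hydrogen shift.

The reactant is an open chain of seven carbons, running C7, C5, C6, C3, C1, C4, C9, with that one methyl branch on C5. Double and single bonds alternate along it: C5-C7, C3-C6 and C1-C4 are drawn double, while C5-C6, C1-C3 and C4-C9 are drawn single. Both inner double bonds, C3-C6 and C1-C4, are drawn cis. C6, C3, C1 and C4 each bear one hydrogen. The molecule is a pure hydrocarbon with no ring and no formal charge.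

One bond forms and one breaks: H9-C7 forms and H9-C9 breaks, which carries H9 from one end of the chain to the other. The carbon skeleton stays intact, and the double bonds all change places in the same step. C4-C9, C1-C3 and C5-C6 each rise to a double bond. C1-C4, C3-C6 and C5-C7 each drop to a single bond.

New in the product are a terminal methylene at C9, which now bears two hydrogens, and a methyl group at C7, which leaves C5 bearing two methyl groups. The new C1-C3 double bond is drawn cis.

Barriers from the reactant at its lowest located minimum, in electronic energy, in the gas phase, on geometries optimised at B3LYP-D3(BJ)/def2-SVP. Between B3LYP-D3(BJ)/def2-SVP and ωB97M-V/def2-TZVP this step's barrier moves by +5.8 kcal/mol: from 20.6 kcal/mol to 26.4 kcal/mol. The 151 steps of its class computed alike show +6.5 kcal/mol in the median for that change, eight of ten between +5.7 kcal/mol and +7.3 kcal/mol: this step lies inside that span. A next step of this class computed alike: its barrier at B3LYP-D3(BJ)/def2-SVP plus the class's median, give or take 0.8 kcal/mol, is what to expect at ωB97M-V/def2-TZVP: it held in eight of ten or more of these steps. Tried on this step: 27.1 kcal/mol expected, 26.4 kcal/mol found at ωB97M-V/def2-TZVP: off by 0.7 kcal/mol, inside the allowance.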